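The forecaster reasoned from the drawing `C/[N+:5]([CH2-:7])=[CH:8]/[C:9](C)=O.C/[CH:2]=[CH:1]/OC(F)(F)F>>C[N:5]1[CH2:7][C@@H:2](C)[C@H:1](OC(F)(F)F)[C@@H:8]1[C:9](C)=O` that the bare methylene end C7 would keep most of the carbanion character, a premise that is probably mistaken, since the acetyl group stabilises the negative charge at the other end, C8. The step drawn here, read from left to right, is a 1,3-dipolar cycloaddition of an azomethine ylide to an alkene. Partner A is `[CH2-:7]/[N+:5](C)=[CH:8]\[C:9](C)=O`, which bears N5, C7, C8 and C9, and partner B is `C/[CH:2]=[CH:1]/OC(F)(F)F`, which bears C1 and C2.

What can the drawing alone settle? C8 carries the acetyl group, C1 carries the trifluoromethoxy group, and C2 carries a methyl group. Two bonds form, C8-C1 and C7-C2.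

Everything past that is inference. The forecaster reasoned that the acetyl group would pull density out of the ylide and, in line with its premise about C7, that C8 would be only modestly nucleophilic. The forecaster thought that the trifluoromethyl group would weaken the lone-pair donation of the oxygen on C1 and that the alkene would be only a mild donor. It reasoned that C7 attacking C2 would carry the step and that C8 approaching C1 would lag. The forecaster expected C7-C2 to be well advanced at the transition state and C8-C1 to be long. It judged that the mismatch should show up in the barrier. The forecaster reasoned that two strong new bonds would make the step strongly exothermic. It concluded that the transition state should be early, with both forming bonds distant from their product lengths.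

Three things now have to be known: where the atoms stand at the saddle point, how far the bonds have come, and how high the climb is. The path runs in one stage. The transition state located by the calculation is endo, with the acetyl carbonyl group s-cis to the reacting N5-C8 double bond. Endo and exo go by the alkene's methyl group here, and not by its ether group.

Start with the distances, the plainest evidence available. The optimised structure has C7-C2 measuring 2.20 Å at the transition state. The forecast of 2.15 Å for C7-C2 came out 0.05 Å too short, which counts as a hit. The other new contact shows C8-C1 measuring 2.51 Å. The forecast of 2.55 Å for C8-C1 came out 0.04 Å too long, which counts as a hit.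

What scale do these distances belong on? The finished ring has C8-C1 measuring 1.55 Å at the product end of the path and C7-C2 measuring 1.53 Å.

Distances alone leave open how much bonding is present, so a second measure is needed. The bond orders are of Wiberg's kind, in the IAO basis and the charges are IAO charges, at B3LYP-D3(BJ)/def2-SVP. The saddle point carries a bond order of 0.25 for C8-C1 at the transition state and a bond order of 0.37 for C7-C2. Among the bonds already present, the same structure has a bond order of 1.53 for C1-C2, a bond order of 1.13 for C8-C9 and a bond order of 1.34 for C7-N5. How far is that along the path? C8-C1 has covered 26% of the way to its product bond order, and C7-C2 has covered 37% of the way to its product bond order. The two forming bonds have made 32% of their change in bond order on average. The blind forecast that the transition state would be early holds: this is an early transition state.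

Does charge pass between the molecules on the way up? Partner A has given up 0.11 e of charge at the transition state, and partner B has taken up 0.11 e of charge at the transition state. Which orbitals face each other across the gap? Partner A has the HOMO of partner A at -5.2 eV at B3LYP-D3(BJ)/def2-SVP and the LUMO of partner A at -1.3 eV at B3LYP-D3(BJ)/def2-SVP. Partner B has the HOMO of partner B at -7.0 eV at B3LYP-D3(BJ)/def2-SVP and the LUMO of partner B at 0.1 eV at B3LYP-D3(BJ)/def2-SVP. Pairing them across the two molecules, the gap from the HOMO of partner B to the LUMO of partner A at B3LYP-D3(BJ)/def2-SVP, 5.8 eV, is larger than the gap from the HOMO of partner A to the LUMO of partner B at B3LYP-D3(BJ)/def2-SVP, 5.3 eV.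

Energies are the last thing to ask for, and their terms must be fixed beforehand. The setting, unless another is named: electronic energy, ωB97M-V/def2-TZVP//B3LYP-D3(BJ)/def2-SVP, the gas phase, with a barrier measured from the separated molecules. What does the whole step release? The calculation gives a reaction energy of -57.4 kcal/mol between the separate, relaxed molecules of the two sides, in electronic energy at ωB97M-V/def2-TZVP//B3LYP-D3(BJ)/def2-SVP in the gas phase.

And what does it cost to reach the saddle point? Bending each molecule into its transition-state shape has a price: the electronic distortion energy of partner A at B3LYP-D3(BJ)/def2-SVP in the gas phase, 11.6 kcal/mol, and that of partner B, 11.7 kcal/mol, are about the same. Set against that price stands an electronic interaction energy of -18.7 kcal/mol between the two distorted partners at the transition state at B3LYP-D3(BJ)/def2-SVP in the gas phase.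

Only the height of the climb remains. The geometry level has a 4.7 kcal/mol barrier above the separated molecules, in electronic energy at B3LYP-D3(BJ)/def2-SVP in the gas phase. The reference figure for this step is a 9.1 kcal/mol barrier above the separated molecules, in electronic energy at ωB97M-V/def2-TZVP//B3LYP-D3(BJ)/def2-SVP in the gas phase. The blind forecast of 11.0 kcal/mol for the barrier in electronic energy above the separated molecules at ωB97M-V/def2-TZVP//B3LYP-D3(BJ)/def2-SVP in the gas phase came out 1.9 kcal/mol too high, which counts as a hit.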